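`C/[CH:3]=[CH:4]/C.CC(C)[C:10](=[O:1])[O:9][OH:7]>>C[C@@H:3]1[C@@H:4](C)[O:7]1.CC(C)[C:10]([OH:1])=[O:9]`

`C/[CH:3]=[CH:4]/CO.CC(C)[C:10](=[O:1])[O:9][OH:7]>>C[C@H:3]1[C@H:4](CO)[O:7]1.CC(C)[C:10]([OH:1])=[O:9]`

Each of the two reactions drawn here, read from left to right, is an epoxidation of an alkene by a peracid (the Prilezhaev reaction).

The single change between the two structures is the group on C4: the methyl member has a methyl group there, the hydroxymethyl member a hydroxymethyl group, a carbon that carries a hydroxyl. C4 is one end of the double bond, so the changed group sits directly on an atom that takes a new bond, and its hydroxyl oxygen stands on the carbon attached to C4. The other alkene carbon, C3, carries a methyl group in both members. The peracid is the same molecule in both: an isopropyl group on the carbonyl carbon C10, which has O1 as its carbonyl oxygen and O9 as its single-bonded oxygen, with O7 and H7 at the end of the peroxide chain. In both members C3-O7 and C4-O7 form, O7-O9 breaks, O7-H7 breaks and H7-O1 forms. C3-C4 drops to a single bond, O9-C10 rises to a double bond, and C10-O1 drops to a single bond. One product is an epoxide, a three-membered ring of two carbons and one oxygen, and it keeps the methyl or hydroxymethyl group of its member. The other product, the same for both members, is isobutyric acid, with the former H7 on O1 and O9 as its carbonyl oxygen.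

A gap is called only where it is larger than 1.0 kcal/mol; both members' barriers are counted from the separated molecules; the level and the medium stay the same throughout: B3LYP-D3(BJ)/def2-SVP, in the gas phase; no structure is optimised anew for the other kind of energy: geometries and harmonic frequencies are those of B3LYP-D3(BJ)/def2-SVP; a free energy here means 298.15 K and an ideal gas at 1 atm for every molecule; the free energy, unlike the electronic energy, counts that two separate molecules give up free motion to reach one saddle point.

For the methyl member the barrier in electronic energy is 10.2 kcal/mol, for the hydroxymethyl member it is 6.6 kcal/mol, a gap of 3.6 kcal/mol with the hydroxymethyl member as the lower.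

The methyl member's barrier stands at 20.9 kcal/mol and the hydroxymethyl member's at 18.2 kcal/mol in free energy; between the two lies a gap of 2.7 kcal/mol, the hydroxymethyl member being the lower.

Between electronic energy and free energy the two barriers move by +10.7 kcal/mol (the methyl member) and +11.6 kcal/mol (the hydroxymethyl member); the hydroxymethyl member's barrier less the methyl member's makes a gap of -3.6 kcal/mol before the change and of -2.7 kcal/mol after, a move of 0.9 kcal/mol.

Across 551 counted pairs of 404 reactions in this class, by size, the median move is 10.9 kcal/mol for a barrier and 0.3 kcal/mol for a gap, and eight gaps of ten move by 0.8 kcal/mol or less; counted over the 390 pairs whose gap is called in electronic energy: the same order in free energy in 361, the other order in none, too close to call in 29; this pair is among those counted.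

Should a further pair of this class come up, the gap in electronic energy carries over to free energy as it is, within 0.8 kcal/mol in eight cases of ten; against a gap's 0.3 kcal/mol, a barrier's own median move is 10.9 kcal/mol: twice as much or more; none of these numbers says how accurate the harmonic treatment is.

For this pair the gap's move is 0.9 kcal/mol: beyond the 0.8 kcal/mol that covers eight cases of ten; the pair's order holds: the hydroxymethyl member has the lower barrier in electronic energy and in free energy.

How often such an estimate holds was counted on some computed cases of the class; for further cases it may hold less often.

Outside that comparison, on the same geometries, ωB97M-V/def2-TZVP gives electronic barriers of 21.5 kcal/mol for the methyl member and 19.5 kcal/mol for the hydroxymethyl member, though it may overshoot there.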